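Question: which bonds change, and between which atoms, in the reaction `O=[c:4]1[o:6][n:3][c:2](-[c:5]2ccc(Cc3ccccc3)nc2)[o:1]1>>O=[C:4]=[O:6].c1ccc(Cc2cc[c:5]([N:3]=[C:2]=[O:1])cn2)cc1`?

The reacting atoms are the five atoms of a five-membered ring and the one pyridine carbon attached to that ring. Around the ring run O1, C2, N3, O6 and C4. C4 carries a carbonyl oxygen outside the ring and is bonded to both ring oxygens, O1 and O6. C2 stands between O1 and N3, with a double bond to N3, and carries the pyridine through C5. N3 is bonded to O6 and bears no substituent. C5 is a ring carbon of the pyridine, and one carbon bearing hydrogen separates it from the pyridine nitrogen. Para to C5 stands a benzyl group, whose methylene carbon is attached next to the pyridine nitrogen.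

The step drawn here, read from left to right, is a loss of carbon dioxide from a dioxazolone to an isocyanate (the Lossen type).

No bond within the pyridine ring or the phenyl ring changes, and the methylene carbon keeps its two attachments. The changes are confined to the five-membered ring and its link to C5. Three bonds break. C5-C2 breaks, which parts the pyridine from C2. N3-O6 breaks, which opens the ring between nitrogen and oxygen. C4-O1 breaks, which cuts the second link between the two halves of the ring, so C4, O6 and the carbonyl oxygen leave as carbon dioxide. One bond forms: C5-N3, a new bond that places nitrogen on the pyridine where carbon stood. O6-C4 rises to a double bond, and C4 now bears two double bonds to oxygen. C2-O1 rises to a double bond, and C2 now bears two double bonds, to N3 and to O1, in the isocyanate group on C5.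

B3LYP-D3(BJ)/def2-SVP for energies, geometries and harmonic frequencies alike, an ideal gas at 298.15 K and 1 atm; in this class one molecule passes through the saddle point, and barriers count from the reactant at its lowest located minimum. A Gibbs free energy of activation adds to the electronic barrier the changes in zero-point energy, thermal enthalpy and, times minus the temperature, entropy. A correction of -4.7 kcal/mol leads from 42.2 kcal/mol in electronic energy to 37.5 kcal/mol in free energy. One molecule keeps its translation and nearly all its rotation: the entropy term alone comes to -2.2 kcal/mol. 233 reactions counted for the class: a median correction of -4.2 kcal/mol, four in five between -4.8 kcal/mol and -3.7 kcal/mol; here it lies inside that range. A margin of 0.6 kcal/mol around the electronic barrier less 4.2 kcal/mol took in at least four in five of these reactions: keep it for a further reaction. Here: 38.0 kcal/mol with the median correction, 37.5 kcal/mol by the calculation: 0.5 kcal/mol apart, inside the margin.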